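In `[CH2:2]=[CH:8]C(=O)N(C)C` the double bond C2-C8 carries a dimethylamide carbonyl group on C8, while C2 is an unsubstituted methylene end. In `C[C:10](=[O:6])[O:7][OH:9]` the terminal oxygen O9 bears H9 and is joined through O7 to the acyl carbon C10, whose carbonyl oxygen is O6. To reach `CN(C)C(=O)[C@H:8]1[CH2:2][O:9]1` and `C[C:10](=[O:7])[OH:6]`, C2-O9 forms and C8-O9 forms, closing a three-membered ring. O9-O7 breaks, O9-H9 breaks and H9-O6 forms. In the sketch of the saddle point, the amide carbonyl group is s-cis to the double bond C2-C8.

The forecaster reasoned that the peracid would act as an electrophilic oxygen donor. It reasoned that the amide carbonyl should pull density out of the double bond, so the barrier should sit above that of a plain alkene. The forecaster thought that donation from the amide nitrogen into the carbonyl would soften this penalty. For the reaction energy, the forecaster argued that a weak oxygen-oxygen bond, a pi bond and the peracid's oxygen-hydrogen bond would be traded for two strong carbon-oxygen bonds and a strong bond from oxygen to hydrogen. It expected a small part of that gain to go with the conjugation between alkene and carbonyl.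

A word on convention comes next: barriers are counted from the separated molecules; unless something else is named they are given in electronic energy, in the gas phase, at ωB97M-V/def2-TZVP//B3LYP-D3(BJ)/def2-SVP. The calculation finds a barrier of 24.9 kcal/mol in electronic energy above the separated molecules at ωB97M-V/def2-TZVP//B3LYP-D3(BJ)/def2-SVP in the gas phase. On the height of this climb, the blind forecast of 22.0 kcal/mol for the barrier in electronic energy above the separated molecules at ωB97M-V/def2-TZVP//B3LYP-D3(BJ)/def2-SVP in the gas phase was 2.9 kcal/mol too low. Between the two sides lies a -47.8 kcal/mol reaction energy in electronic energy between the separate, relaxed molecules of the two sides at ωB97M-V/def2-TZVP//B3LYP-D3(BJ)/def2-SVP in the gas phase. The blind forecast of -52.0 kcal/mol for the reaction energy in electronic energy between the separate, relaxed molecules of the two sides at ωB97M-V/def2-TZVP//B3LYP-D3(BJ)/def2-SVP in the gas phase was 4.2 kcal/mol too low.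

The same saddle point can be quoted in other kinds of energy. Zero-point energy is the vibrational energy that a molecule keeps even in its lowest state. With this term included, going from electronic energy to electronic energy with zero-point energy at B3LYP-D3(BJ)/def2-SVP in the gas phase moves the barrier, counted from the separated molecules, by 0.1 kcal/mol, which counts as about the same. For the enthalpy, going from electronic energy to enthalpy at B3LYP-D3(BJ)/def2-SVP in the gas phase moves the barrier, counted from the separated molecules, by 0.2 kcal/mol, which counts as about the same. The free energy is another matter: going from electronic energy to free energy (harmonic, 1 atm) at B3LYP-D3(BJ)/def2-SVP in the gas phase raises the barrier, counted from the separated molecules, by 11.0 kcal/mol. That step leads to a barrier of 35.9 kcal/mol in free energy (harmonic, 1 atm) above the separated molecules at ωB97M-V/def2-TZVP//B3LYP-D3(BJ)/def2-SVP in the gas phase. With the other treatment of the low modes the computed value is a barrier of 37.3 kcal/mol in free energy (low modes after Grimme, 1 atm) above the separated molecules at ωB97M-V/def2-TZVP//B3LYP-D3(BJ)/def2-SVP in the gas phase. Changing the standard state as well leaves a barrier of 35.4 kcal/mol in free energy (low modes after Grimme, 1 M) above the separated molecules at ωB97M-V/def2-TZVP//B3LYP-D3(BJ)/def2-SVP in the gas phase.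

The level of theory can be varied on fixed geometries, and then the barrier in electronic energy above the separated molecules in the gas phase, always with the saddle point and the minima on both sides as optimised at B3LYP-D3(BJ)/def2-SVP, comes to 13.0 kcal/mol at B3LYP-D3(BJ)/def2-SVP, 11.4 kcal/mol at B3LYP-D3(BJ)/6-31G(d), 26.6 kcal/mol at M06-2X/6-31G(d) and 24.9 kcal/mol at ωB97M-V/def2-TZVP. Against the geometry's own level, going from B3LYP-D3(BJ)/def2-SVP to B3LYP-D3(BJ)/6-31G(d)//B3LYP-D3(BJ)/def2-SVP, in electronic energy in the gas phase, lowers the barrier, counted from the separated molecules, by 1.6 kcal/mol. With the other functional, going from B3LYP-D3(BJ)/def2-SVP to M06-2X/6-31G(d)//B3LYP-D3(BJ)/def2-SVP, in electronic energy in the gas phase, raises the barrier, counted from the separated molecules, by 13.6 kcal/mol.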